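How high is the barrier to turning one half of this molecule against the other? Start with the drawing: `O=c1c2c(oc(c1)-c1ccc(cc1)O)[cH:6][c:5]([c:1](-[c:7]1[c:8]([OH:12])c3c(oc(-c4ccc(O)cc4)cc3=O)c[c:10]1[OH:2])[c:9]2[OH:4])[OH:13]`. A neural network potential named OrbMol v2 supplied the energies and structures. The moving part is C1-C7, the single bond that joins the two fused ring systems, each of which also carries a hydroxyphenyl ring. The motion is a biaryl-type turn through the plane. Of the four atoms beside the axis, C5 bears a hydroxy group, C9 bears a hydroxy group, C10 bears a hydroxy group and C8 bears a hydroxy group. Going through the plane brings C5 past C8 and C9 past C10.

The forecaster, given only the drawing and the motion, saw a biaryl with oxygen on every position beside the axis and pictured the rings at the outset standing almost at right angles, tipped a little off that by H13 and H2 leaning toward the opposite ring. The hydroxy groups on C8 and C9 seemed locked by hydrogen bonds to their neighbouring carbonyls, and the ring fusion seemed to press those oxygens toward the moving bond. Forcing the rings level, the forecaster reasoned, would drive O13 against O12 and O4 against O2 at once, for little gain in the central bond, while that bond stretched and the ring skeletons bent. Yet oxygen seemed fairly small, and the level form offered relief, with H13 donating to O12 and H2 donating to O4 across the bay regions. The forecaster therefore settled on a barrier well below those of bulky alkyl-substituted biaryls but still substantial, with a distorted top.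

Barriers count from the starting minimum, as gas-phase electronic energy. The calculation shows a climb of 26.6 kcal/mol to the saddle point. The path began from one starting conformer. For the barrier the forecast came to 22.0 kcal/mol, 4.6 kcal/mol too low.

Now the geometry. The angle between the two ring planes goes from about 50° at the outset to 4° at the top and to about 55° at the finish. For the twist at the start the forecast stood at 82°, about 32° too wide. The torsion angle C5-C1-C7-C10 is 180° at the top. On the edge where C5 faces C8, the closest contact at the top is H13···O12 at 1.49 Å. Where C9 passes C10, O4···H2 closes to 1.49 Å at the top. Follow the hydroxy hydrogens through the turn. A turn about C5-O13 comes with the motion, and a turn about C10-O2 comes with the motion. Then read the skeleton. C1-C7 runs from 1.49 Å through 1.53 Å at the top to 1.49 Å. The angle C1-C7-C8 goes from 121° through 124° at the top to 121°. One limit on the survey remains. A second flat form, C5 beside C10, was left out. The end minus the start comes to 0.0 kcal/mol, and the two count as level. The potential approximates ωB97M-V with def2-TZVPD.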